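`CC(C)(C)[C:9]1=[C:6](F)[C:3](=[O:8])[C:4](=[O:2])[O:10]1`

A tert-butyl group sits on C9 and a fluorine atom on C6 in the reaction `CC(C)(C)[C:9]1=[C:6](F)[C:3](=[O:8])[C:4](=[O:2])[O:10]1>>CC(C)(C)[C:9]([C:6](F)=[C:3]=[O:8])=[O:10].[C-:4]#[O+:2]`. C6 is bonded to C3, which carries O8 as a carbonyl oxygen, and C3 is bonded to C4, which carries O2 as a carbonyl oxygen.

As drawn, from left to right, this step is a loss of carbon monoxide from a furan-2,3-dione to an alpha-oxoketene.

What is the molecule on the left? The reactant `CC(C)(C)[C:9]1=[C:6](F)[C:3](=[O:8])[C:4](=[O:2])[O:10]1` is a five-membered ring of four carbons and one oxygen. C9 and C6 share the double bond of this ring, and O10 links C9 to C4.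

What stands on the right? Two separate molecules stand there. The open chain `CC(C)(C)[C:9](=[O:10])[C:6](F)=[C:3]=[O:8]` holds C9, C6, C3, O8 and O10, with O10 now a carbonyl oxygen on C9 and with C3 doubly bonded to both C6 and O8. The other molecule, `[C-:4]#[O+:2]`, is carbon monoxide, made of C4 and O2, with a formal negative charge on C4 and a formal positive charge on O2.

Which bonds are gone, and which are new? Two bonds break: O10-C4 and C4-C3. No pair of atoms becomes newly bonded. O10-C9 rises to a double bond, C3-C6 rises to a double bond, C6-C9 drops to a single bond, and C4-O2 rises to a triple bond.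

Only the level of the energy changes: the geometries are those of B3LYP-D3(BJ)/def2-SVP; the comparison is of electronic energies in the gas phase; each reaction energy is taken between the separate, relaxed molecules of the two sides.

From B3LYP-D3(BJ)/def2-SVP to ωB97M-V/def2-TZVP this step's reaction energy goes from 28.6 kcal/mol to 22.1 kcal/mol; that is a shift of -6.5 kcal/mol.

For this class (350 counted steps), the median shift is -8.0 kcal/mol and eight of ten fall between -8.7 kcal/mol and -6.3 kcal/mol; among those counted, this step lies inside that span.

As to a further step of the class, take 8.0 kcal/mol off the value at B3LYP-D3(BJ)/def2-SVP, and the result estimates its reaction energy at ωB97M-V/def2-TZVP, allowing 1.7 kcal/mol, that span's farthest reach from its median; what the margin covers is the shift's spread among the counted steps, not the error of either level.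

This step by the rule: 28.6 kcal/mol less 8.0 kcal/mol comes to 20.6 kcal/mol; at ωB97M-V/def2-TZVP the calculation gives 22.1 kcal/mol, 1.5 kcal/mol away, inside the margin.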